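Read as drawn, the groups at the reacting atoms can be named one by one. The nitrone `C=CC[N+:9](=[CH2:8])[O-:7]` has a methylene end at C8, with two hydrogens and no further substituent. Its nitrogen N9 bears an allyl group and a formal positive charge, and its oxygen O7 bears a formal negative charge. The alkene `C/[CH:6]=[CH:5]/C(F)(F)F` has one hydrogen on each of its two reacting carbons: C6 bears a methyl group, C5 bears a trifluoromethyl group, and these two groups stand trans across the double bond as drawn. The product is `C=CC[N:9]1[CH2:8][C@@H:6](C)[C@H:5](C(F)(F)F)[O:7]1`. The step drawn here, read from left to right, is a 1,3-dipolar cycloaddition of a nitrone to an alkene.

Between these structures, two bonds form. The new bond C8-C6 joins the methylene end of the nitrone to the alkene carbon that bears the methyl group. The new bond O7-C5 joins the oxygen of the nitrone to the alkene carbon that bears the trifluoromethyl group. C8-N9 drops to a single bond, and C6-C5 drops to a single bond. No bond breaks in the drawing, and N9-O7 is drawn as a single bond on both sides. The formal charges on N9 and O7 are absent from the product.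

The product holds a saturated five-membered ring, which reads round from N9 through C8, C6, C5 and O7 and back to N9. In that ring, C6 keeps its methyl group and one hydrogen, C5 keeps its trifluoromethyl group and one hydrogen, and C8 keeps its two hydrogens. Both C6 and C5 carry a defined configuration as drawn. N9 keeps the allyl group, whose carbon-carbon double bond stands unchanged on both sides of the reaction and lies outside the reacting atoms. On the path between the two ends, the calculation finds a saddle point at which the reacting atoms form a ring of five atoms, and this transition state is exo. Endo and exo go by the alkene's methyl group here, and not by its trifluoromethyl group.

Energies are electronic, at B3LYP-D3(BJ)/def2-SVP in the gas phase, counted from the complex of the two partners; how far a bond has come means the share made of its change in Wiberg bond order between the path's two ends. The step has a barrier of 16.2 kcal/mol and a reaction energy of -22.9 kcal/mol. The saddle point in numbers: C8-C6 2.13 Å (bond order 0.42) and O7-C5 2.14 Å (bond order 0.33). 38%: so far, on the mean, the two forming bonds have come at the saddle point; over 415 steps of the class, computed alike, the median is 39%, and the middle eight tenths run from 30% to 42%: this step lies inside that span. Cut in two at their median reaction energy, -20.9 kcal/mol, these steps part so: the more downhill half has its saddle points at a median of 37%, the other half at 41%: in this class the bonds have come less far at the saddle points of the more downhill steps; this step is of the more downhill half. From class to class: of the 87 classes computed alike, the third whose median reaction energies are the most downhill (-107.9 kcal/mol to -31.5 kcal/mol) has its classes' saddle points at a median of 27%, the middle third 39%, the third at the uphill end (-9.5 kcal/mol to +39.7 kcal/mol) 51%; this step's class, at -20.9 kcal/mol, is of the middle third; for related steps textbooks know this direction, the more downhill the earlier the saddle point, as the Hammond postulate. On a next step of this step's class allow for 9 points to either side of the class's median: eight of ten or more of its steps lie within that; less far the more downhill that next step is.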